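`CC(C)[B:4](C(C)C)[CH2:2][C:8](C)=[O:6]`

Take the bonds B4-O6 and B4-C2, and look for them on each side of `CC(C)[B:4](C(C)C)[CH2:2][C:8](C)=[O:6]>>CC(C)[B:4](C(C)C)[O:6][C:8](C)=[CH2:2]`. The step drawn here, read from left to right, is a 1,3-shift of boron from carbon to oxygen in an alpha-boryl ketone. What do you have on the left? You have a ketone: C8 carries the carbonyl oxygen O6 and a methyl group, and its third partner is the methylene carbon C2. That methylene carbon also holds the boron atom B4. What else sits on boron? Two isopropyl groups sit there, which gives B4 three carbon partners on the left, with C2 among them. Now turn to the right, and what do you find? You find a boron enolate: B4 is joined to O6, and O6 is joined to C8. Which bond is new? B4-O6 forms. Which bond is gone? B4-C2 breaks, and C2 has no bond to boron on the right. B4 now has the two isopropyl carbons and O6 as its partners. What has happened between C2, C8 and O6? C2-C8 rises to a double bond, and C2 is now a methylene end. C8-O6 drops to a single bond, and O6 now has C8 and B4 as its two partners. The geometries come from B3LYP-D3(BJ)/def2-SVP and stay the same at both levels; all energies are electronic energies in the gas phase; each reaction energy is taken between the reactant and the product, each at its lowest located minimum. For this step the calculation gives a reaction energy of -19.2 kcal/mol at M06-2X/def2-TZVP and of -17.0 kcal/mol at ωB97M-V/def2-TZVP: the reaction energy shifts by +2.2 kcal/mol. Among the 68 steps counted for this class, shifts run from +2.5 kcal/mol to +3.6 kcal/mol in eight cases of ten, with a median of +2.8 kcal/mol; this step, one of those counted, lies under that span. For a further step of this class, add 2.8 kcal/mol to the value at M06-2X/def2-TZVP, and the result estimates its reaction energy at ωB97M-V/def2-TZVP, usually to within 0.8 kcal/mol, that span's farthest reach from its median; the margin is on the shift between the two levels alone, not on how accurate either level is. For this step the rule yields -19.2 kcal/mol plus 2.8 kcal/mol, that is -16.4 kcal/mol; the calculation at ωB97M-V/def2-TZVP has -17.0 kcal/mol; the difference, 0.6 kcal/mol, is inside the margin; a step beyond the span's end nearer the median can still lie inside the margin, which is the span's longer side.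

How often such an estimate holds was counted on some computed cases of the class; for further cases it may hold less often.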